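Let us put the step on the board: `c1(ccc(cc1)OC)C(=O)N(C[CH:7]=[CH2:5])c1[c:1]cc(nc1)NC(c1ccco1)=O>>c1[c:1]2c(cnc1NC(=O)c1occc1)N(C(=O)c1ccc(OC)cc1)C[CH:7][CH2:5]2`. We have one bond to make, C5-C1, and no bond on the drawing breaks. C5-C7, the double bond of the allyl group, becomes single. The change drawn is an attack of an aryl radical on an allyl group that closes a six-membered ring.

Now we look at what sits around the reacting atoms. C1 is the radical carbon of the pyridine ring. The ring carbon next to it bears the amide nitrogen, and that nitrogen carries both the allyl group and a methoxybenzoyl group. C5 is the terminal methylene of the allyl group, and C7 is the inner carbon, with one hydrogen. In the product, C7 is the radical carbon, and a new six-membered ring is fused to the pyridine. The furan amide sits on the far side of the pyridine ring, away from the atoms we are marking.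

So we have some questions for the board. How close are C5 and C1 at the saddle? How much has C5-C7 stretched there? How high does the barrier lie, and where does the energy of the product lie?

We take the new bond now. The computation returns a C5-C1 length of 2.34 Å at the saddle point, and we write beside it a C5-C1 distance of 1.51 Å at the path's product end. For the allyl double bond we set three pictures side by side: a C5-C7 distance of 1.32 Å in the path's first minimum, a C5-C7 distance of 1.34 Å at the transition state and a C5-C7 distance of 1.49 Å at the product end of the path.

Now we turn to the energies, and numbers mean gas-phase electronic energy, counted from the path's first minimum. The origin of both energies and geometries is a neural network potential named OrbMol v2. This step has a barrier of 3.7 kcal/mol. For the product, we write down a -40.2 kcal/mol reaction energy, from one end of the path to the other. The barrier comes from a single initial conformer. The potential was built to copy ωB97M-V with def2-TZVPD.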